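`C[CH:9]=[N+:4]=[N-:3].C[C:6]#[C:1]C=O`

Which bonds have to be made or broken between C9, C6, N3 and C1 in `C[CH:9]=[N+:4]=[N-:3].C[C:6]#[C:1]C=O>>C[C@@H:9]1[N:4]=[N:3][C:1](C=O)=[C:6]1C`?

As drawn, from left to right, this step is a 1,3-dipolar cycloaddition of a diazo compound to an alkyne.

Two bonds form: C9-C6 and N3-C1. C9-N4 drops to a single bond, and C6-C1 drops to a double bond. No bond breaks outright.

What are the two molecules on the left? In the diazo compound, C9 is doubly bonded to N4 and N4 doubly bonded to N3, with a formal plus charge on N4 and a formal minus charge on N3. In the alkyne, C6 and C1 share the triple bond.

What stands on the right? One molecule, with a ring of five atoms: C9, N4, N3, C1 and C6. The formal charges of the diazo group are gone from it.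

What sits at the reacting atoms? C9 carries a methyl group, C6 carries another, and C1 carries the formyl group. In the product C9 is a stereocentre, drawn as one enantiomer.

Throughout this class two molecules become one; both reaction energies are taken between the separate, relaxed molecules of the two sides, the reactant side's energy being taken off the product side's; everything here is at B3LYP-D3(BJ)/def2-SVP in the gas phase, the geometries and harmonic frequencies too; free energies are for ideal gases at 298.15 K, each species at 1 atm.

For this step the calculation gives a reaction energy of -58.7 kcal/mol in electronic energy and of -38.8 kcal/mol in free energy: its correction is +19.9 kcal/mol.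

+16.7 kcal/mol is the entropy term by itself: two freely moving molecules have become one, which trades translation and rotation for vibration; zero-point energy and thermal enthalpy make up the other +3.2 kcal/mol of the correction.

Across all classes, over 22,021 computed steps in which two molecules become one (none larger than 28 non-hydrogen atoms), the median of the corrections is +18.1 kcal/mol and four in five fall between +16.1 kcal/mol and +19.7 kcal/mol; for a similar step of a class not counted here: add 18.1 kcal/mol to its electronic reaction energy; margin 2.0 kcal/mol. The margin is too narrow for some kinds of joining, though, whose correction is only about 15 kcal/mol.

+17.6 kcal/mol is the median correction of 479 counted steps of this one class; four in five of them lie from +15.8 kcal/mol to +19.3 kcal/mol; the step told here stands over that range.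

For a further step of the class: add 17.6 kcal/mol to its electronic reaction energy to obtain the one in free energy; margin 1.8 kcal/mol, as far as that range reaches from the median; both margins are on the correction between the two kinds of energy, neither on the level's own error.

For this step the coarser estimate is -40.6 kcal/mol, the computed value -38.8 kcal/mol: 1.8 kcal/mol away, inside the coarser rule's margin of 2.0 kcal/mol.

The class's rule on this step: -58.7 kcal/mol plus 17.6 kcal/mol gives -41.1 kcal/mol, 2.3 kcal/mol from the computed -38.8 kcal/mol, outside the class's margin of 1.8 kcal/mol; here the coarser rule comes nearer.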